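Two bonds have to break in `C[C:2]1(C)[C:8](C#N)=[CH:5][CH2:7][S:6]1(=O)=O>>C[C:2](C)=[C:8](C#N)[CH:5]=[CH2:7].O=[S:6]=O`: C2-S6 and C7-S6. Both belong to the sulfur S6, which leaves with its two oxygens, and no bond forms between atoms that were apart.

As drawn, from left to right, this step is a cheletropic loss of sulfur dioxide from a 3-sulfolene to a diene.

The reactant is a ring of five atoms: S6, C2, C8, C5 and C7. C2 carries two methyl groups and C8 carries the cyano group. In the diene, C2-C8 rises to a double bond, C5-C7 rises to a double bond and C8-C5 drops to a single bond.

How high is the saddle point between these structures, and how far does that number differ from level to level? The saddle point and the minima on both sides were optimised at B3LYP-D3(BJ)/def2-SVP. The levels B3LYP/def2-SVP and M06-2X/6-311+G(d,p) enter as single points on those geometries. What follows is electronic energy at B3LYP-D3(BJ)/def2-SVP in the gas phase, with each barrier counted from the reactant at its lowest located minimum, wherever nothing else is named.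

What does the dispersion term do to the barrier? At B3LYP-D3(BJ)/def2-SVP, in electronic energy, the D3(BJ) dispersion term moves the barrier, counted from the reactant at its lowest located minimum, by 0.5 kcal/mol: the two values count as about the same.

And what does going to M06-2X/6-311+G(d,p) do? With B3LYP-D3(BJ)/def2-SVP as the reference, M06-2X/6-311+G(d,p)//B3LYP-D3(BJ)/def2-SVP gives a barrier, counted from the reactant at its lowest located minimum, that is 8.6 kcal/mol higher, in electronic energy in the gas phase.

With the shifts settled, what are the barriers themselves? The reference for this step is a barrier that comes to 22.2 kcal/mol in electronic energy above the reactant at its lowest located minimum at B3LYP-D3(BJ)/def2-SVP in the gas phase. Next in line stands a barrier that comes to 21.7 kcal/mol in electronic energy above the reactant at its lowest located minimum at B3LYP/def2-SVP//B3LYP-D3(BJ)/def2-SVP in the gas phase. The third value for the loss of the sulfur is a barrier that comes to 30.8 kcal/mol in electronic energy above the reactant at its lowest located minimum at M06-2X/6-311+G(d,p)//B3LYP-D3(BJ)/def2-SVP in the gas phase.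

That leaves the two ends of the step. On which side of zero does each level put the diene and sulfur dioxide, set against the ring? The reference for the two ends is a reaction energy that comes to 7.5 kcal/mol in electronic energy between the separate, relaxed molecules of the two sides at B3LYP-D3(BJ)/def2-SVP in the gas phase. Beside it stands a reaction energy that comes to -1.6 kcal/mol in electronic energy between the separate, relaxed molecules of the two sides at B3LYP/def2-SVP//B3LYP-D3(BJ)/def2-SVP in the gas phase. The third value for the two ends is a reaction energy that comes to 11.9 kcal/mol in electronic energy between the separate, relaxed molecules of the two sides at M06-2X/6-311+G(d,p)//B3LYP-D3(BJ)/def2-SVP in the gas phase.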